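What do people mean by "the barrier" of this step, when one saddle point can be quoted as several different numbers?

Take it slowly, and begin with the bonds that have to be made and broken, as the reaction is drawn: `C[C:4](=[S:9])[O:7][c:1]1ccccc1C#N>>C[C:4]([S:9][c:1]1ccccc1C#N)=[O:7]`. C1-S9 forms and C1-O7 breaks. The ring carbon C1 starts out on O7 and ends up on S9, and the cyano group stands on the ring carbon next to C1. Meanwhile O7-C4 rises to a double bond and C4-S9 drops to a single bond, with the methyl group staying on C4 throughout. As drawn, from left to right, this step is a 1,3 shift of an aryl group from oxygen to sulfur in O-aryl thiono compounds.

That leaves a few open questions. How high is the saddle point? Which kind of energy is being quoted? Where does the count begin? Does each choice move the number, and in which direction?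

A number needs a convention behind it, so let us fix one. Here the level is ωB97M-V/def2-TZVP//B3LYP-D3(BJ)/def2-SVP in the gas phase, energies are told in electronic energy and a barrier is measured from the reactant at its lowest located minimum, save where something else is named. On that basis, the step faces a barrier of 40.9 kcal/mol above the reactant at its lowest located minimum, in electronic energy at ωB97M-V/def2-TZVP//B3LYP-D3(BJ)/def2-SVP in the gas phase.

Now walk from one kind of energy to the next, keeping the same saddle point in view. Zero-point energy is the vibrational energy that a molecule keeps even in its lowest vibrational state. Including it, the calculation arrives at a barrier of 39.2 kcal/mol above the reactant at its lowest located minimum, in electronic energy with zero-point energy at ωB97M-V/def2-TZVP//B3LYP-D3(BJ)/def2-SVP in the gas phase. Enthalpy comes next, with a barrier of 39.1 kcal/mol above the reactant at its lowest located minimum, in enthalpy at ωB97M-V/def2-TZVP//B3LYP-D3(BJ)/def2-SVP in the gas phase. Then free energy brings a barrier of 39.9 kcal/mol above the reactant at its lowest located minimum, in free energy (harmonic, 1 atm) at ωB97M-V/def2-TZVP//B3LYP-D3(BJ)/def2-SVP in the gas phase. Treating the low modes in the Grimme way gives a barrier of 39.4 kcal/mol above the reactant at its lowest located minimum, in free energy (low modes after Grimme, 1 atm) at ωB97M-V/def2-TZVP//B3LYP-D3(BJ)/def2-SVP in the gas phase. Now change the standard state, and the harmonic treatment has a barrier of 39.9 kcal/mol above the reactant at its lowest located minimum, in free energy (harmonic, 1 M) at ωB97M-V/def2-TZVP//B3LYP-D3(BJ)/def2-SVP in the gas phase. The Grimme treatment, on that same standard state, has a barrier of 39.4 kcal/mol above the reactant at its lowest located minimum, in free energy (low modes after Grimme, 1 M) at ωB97M-V/def2-TZVP//B3LYP-D3(BJ)/def2-SVP in the gas phase. You can also put the question to the method behind the optimised structures: at B3LYP-D3(BJ)/def2-SVP in the gas phase, free energy (low modes after Grimme, 1 atm) in place of electronic energy lowers the barrier, counted from the reactant at its lowest located minimum, by 1.5 kcal/mol.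

Where does the count begin? One molecule goes in and one comes out, so there are no two partners to hold apart. Every barrier so far starts from the reactant at its lowest located minimum. The minimum at the reactant end of the path is a starting point of its own, and from there the calculation places a barrier of 40.9 kcal/mol above the minimum at the reactant end of the path, in electronic energy at ωB97M-V/def2-TZVP//B3LYP-D3(BJ)/def2-SVP in the gas phase.

Finally, where does the step lead? The geometry method has a reaction energy of -10.9 kcal/mol between the minima at the two ends of the path, in electronic energy at B3LYP-D3(BJ)/def2-SVP in the gas phase. The step shows a reaction energy of -12.1 kcal/mol between the minima at the two ends of the path, in electronic energy at ωB97M-V/def2-TZVP//B3LYP-D3(BJ)/def2-SVP in the gas phase.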